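How high does the barrier of the step `CCC/[CH:3]=[N+:6]1\CCC(=O)[N-:7]1.C[CH:2]=[O:8]>>CCC[C@H:3]1[N:6]2CCC(=O)[N:7]2[O:8][C@@H:2]1C` come out at several levels of theory on one set of geometries?

Two bonds have to be made, C3-C2 and N7-O8. The drawing marks no bond as broken outright: C3-N6 drops to a single bond, and C2-O8 drops to a single bond. C3 carries the propyl chain and C2 the methyl group. N6 bears the formal plus charge and N7 the formal minus charge, and both charges are gone in the product. The two nitrogen atoms stay joined, and C3, N6, N7, O8 and C2 make up the new ring of the product. The step drawn here, read from left to right, is a 1,3-dipolar cycloaddition of an azomethine imine to a carbonyl group. This way round is one of two ways in which these two partners could add; calculation alone does not settle which way such partners take in an experiment.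

The exo saddle point and the minima on both sides were optimised at B3LYP-D3(BJ)/def2-SVP, and every other level is a single point on those geometries. How high is the barrier at the geometry's own level? What do the other levels give on these structures, and how far does each lie from that reference?

For what comes now, unless something else is named, an energy here is an electronic energy at B3LYP-D3(BJ)/def2-SVP in the gas phase and a barrier is counted from the separated molecules. The optimised structures yield a barrier that comes to 16.6 kcal/mol above the separated molecules, in electronic energy at B3LYP-D3(BJ)/def2-SVP in the gas phase. Among the single points, the opening one returns a barrier that comes to 22.3 kcal/mol above the separated molecules, in electronic energy at B3LYP/6-31G(d)//B3LYP-D3(BJ)/def2-SVP in the gas phase. A second single point arrives at a barrier that comes to 21.7 kcal/mol above the separated molecules, in electronic energy at B3LYP-D3(BJ)/def2-TZVP//B3LYP-D3(BJ)/def2-SVP in the gas phase. Next in line stands a barrier that comes to 17.5 kcal/mol above the separated molecules, in electronic energy at M06-2X/6-31G(d)//B3LYP-D3(BJ)/def2-SVP in the gas phase. Beside it comes a barrier that comes to 23.0 kcal/mol above the separated molecules, in electronic energy at M06-2X/def2-TZVP//B3LYP-D3(BJ)/def2-SVP in the gas phase. The closing single point leaves the step with a barrier that comes to 14.0 kcal/mol above the separated molecules, in electronic energy at PBE0-D3(BJ)/def2-SVP//B3LYP-D3(BJ)/def2-SVP in the gas phase.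

How do the two ends of the path stand to each other? The optimised structures yield a 10.4 kcal/mol reaction energy between the separate, relaxed molecules of the two sides, in electronic energy at B3LYP-D3(BJ)/def2-SVP in the gas phase. The opening single point returns a 16.7 kcal/mol reaction energy between the separate, relaxed molecules of the two sides, in electronic energy at B3LYP/6-31G(d)//B3LYP-D3(BJ)/def2-SVP in the gas phase. The second arrives at a 17.1 kcal/mol reaction energy between the separate, relaxed molecules of the two sides, in electronic energy at B3LYP-D3(BJ)/def2-TZVP//B3LYP-D3(BJ)/def2-SVP in the gas phase. Next in line stands a 2.0 kcal/mol reaction energy between the separate, relaxed molecules of the two sides, in electronic energy at M06-2X/6-31G(d)//B3LYP-D3(BJ)/def2-SVP in the gas phase. Beside it comes an 8.2 kcal/mol reaction energy between the separate, relaxed molecules of the two sides, in electronic energy at M06-2X/def2-TZVP//B3LYP-D3(BJ)/def2-SVP in the gas phase. The closing single point leaves the step with a 3.0 kcal/mol reaction energy between the separate, relaxed molecules of the two sides, in electronic energy at PBE0-D3(BJ)/def2-SVP//B3LYP-D3(BJ)/def2-SVP in the gas phase.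

Now the shifts of the barrier, taken in the same order. For the opening single point, with B3LYP-D3(BJ)/def2-SVP as the reference, B3LYP/6-31G(d)//B3LYP-D3(BJ)/def2-SVP gives a barrier, counted from the separated molecules, that is 5.7 kcal/mol higher, in electronic energy in the gas phase. For the second, with B3LYP-D3(BJ)/def2-SVP as the reference, B3LYP-D3(BJ)/def2-TZVP//B3LYP-D3(BJ)/def2-SVP gives a barrier, counted from the separated molecules, that is 5.1 kcal/mol higher, in electronic energy in the gas phase. For the third, with B3LYP-D3(BJ)/def2-SVP as the reference, M06-2X/6-31G(d)//B3LYP-D3(BJ)/def2-SVP moves the barrier, counted from the separated molecules, by no more than 0.9 kcal/mol, in electronic energy in the gas phase: the two values count as about the same. For the fourth, with B3LYP-D3(BJ)/def2-SVP as the reference, M06-2X/def2-TZVP//B3LYP-D3(BJ)/def2-SVP gives a barrier, counted from the separated molecules, that is 6.4 kcal/mol higher, in electronic energy in the gas phase. For the closing one, with B3LYP-D3(BJ)/def2-SVP as the reference, PBE0-D3(BJ)/def2-SVP//B3LYP-D3(BJ)/def2-SVP gives a barrier, counted from the separated molecules, that is 2.6 kcal/mol lower, in electronic energy in the gas phase.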